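How far along its path does the saddle point of this step lie, and does the step go with the others of its class?

Let us begin with the drawing and the groups on it: `C[C@H:2]1[CH:6]=[C:8](C2CCCC2)[CH2:7][S:3]1(=O)=O>>C/[CH:2]=[CH:6]/[C:8](C1CCCC1)=[CH2:7].O=[S:3]=O`. Take the reacting atoms one at a time. C2 carries a methyl group and one hydrogen, and the drawing fixes its configuration. C6, its neighbour, carries one hydrogen. C8 carries a cyclopentyl group. C7 carries two hydrogens and no other group. S3 carries two oxygens, each doubly bonded.

The reactant, `C[C@H:2]1[CH:6]=[C:8](C2CCCC2)[CH2:7][S:3]1(=O)=O`, is a five-membered ring of four carbons and one sulfur. Going round it you meet C2, C6, C8, C7 and S3, and S3 closes the ring through its bond to C2. The double bond of this ring joins C6 and C8. On the right of the arrow stand the diene `C=C(/C=C/C)C1CCCC1` and sulfur dioxide, `O=S=O`.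

The step drawn here, read from left to right, is a cheletropic loss of sulfur dioxide from a 3-sulfolene to a diene.

Now go through the bonds. In the reactant S3 is bonded to two carbons, C2 and C7, and in the products it is bonded to neither. C2-S3 breaks and C7-S3 breaks in the same step. S3 leaves with both its oxygens, and the five-membered ring is gone. The four carbons stay linked as a chain, from C2 through C6 and C8 to C7. C2-C6 rises to a double bond. C8-C7 rises to a double bond. C6-C8 drops to a single bond.

The two breaking bonds have different carbon ends. C2-S3 ends at a carbon that bears the methyl group. C7-S3 ends at a methylene carbon, and its neighbour C8 bears the cyclopentyl group. Both groups stay where they are. In the diene the methyl group stands on C2, at one end of the chain, and it is drawn trans to C8 across C2-C6. The cyclopentyl group stands on C8, an inner atom of the chain, and C7 is the methylene end. The cyclopentyl ring itself keeps all its bonds as drawn.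

How far a bond has come means the share that it has made of its change in Wiberg bond order between the path's two ends; energies are electronic, at B3LYP-D3(BJ)/def2-SVP, in the gas phase, counted from the minimum at the reactant end of the path. 18.7 kcal/mol is the barrier, +2.2 kcal/mol the reaction energy. At the saddle point C2-S3 measures 2.49 Å (bond order 0.26) and C7-S3 measures 2.13 Å (bond order 0.46). There the two breaking bonds have come 53% of their way on the mean; in its class, 495 steps computed alike, the median is 54% and eight of ten lie between 49% and 58%: this step lies inside that span. Up to a reaction energy of +1.0 kcal/mol, their median, these steps make up the half with the lower reaction energies, with saddle points at a median of 54%; the other half at 55%: within a point of each other: in this class the two halves do not part; this step is of the half with the higher reaction energies. Beside two other classes computed alike, from the most downhill on, each with its median reaction energy and the median of how far the bonds have come at its saddle points: 78 steps of the kind a Diels-Alder reaction with an alkyne as the dienophile: -54.9 kcal/mol, 29%; 2,211 steps of the kind a Claisen-type [3,3]-sigmatropic rearrangement of an allyl vinyl or allyl aryl ether, sulfide or amine: -16.3 kcal/mol, 44%; this step's own class, 495 steps: +1.0 kcal/mol, 54%. On a next step of this step's class allow for 5 points to either side of the class's median: eight of ten or more of its steps lie within that. On the same geometries the more reliable ωB97M-V/def2-TZVP gives this step a barrier of 33.3 kcal/mol. For steps of this kind ωB97M-V/def2-TZVP puts the reaction energy about 13 kcal/mol higher than B3LYP-D3(BJ)/def2-SVP does, which would make it about +15 kcal/mol for this step. At ωB97M-V/def2-TZVP the median reaction energy for this step's class would be about +14 kcal/mol in place of +1.0 kcal/mol.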